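What has to happen to the bonds in `c1ccc([C:4]#[N+:9][N-:1][C:6]2=[C:8]([CH3:7])CCC2)cc1>>c1ccc(/[CH:4]=[N:9]/[N:1]=[C:6]2/CCC[C:8]2=[CH2:7])cc1`?

The bond H7-C4 has to be made, and the bond H7-C7 has to be broken. The step drawn here, read from left to right, is a [1,6] shift of hydrogen from a methyl group, cis to the dipole on the far carbon of the vinyl group, to the nitrile carbon of an N-vinyl nitrile imine, giving an azine. This shift is one of two rival steps of this nitrile imine, and this calculation does not show it to beat the other, ring closure to a 4H-pyrazole.

Take the reactant along its chain. C4 carries a phenyl group and a triple bond to N9, which bears the formal positive charge. N9 is joined to N1, which bears the formal negative charge. N1 is bonded to C6, a member of a five-membered ring of carbon atoms. The ring double bond runs from C6 to C8, and three methylene groups link C8 back round to C6. C8 also bears the methyl group, whose carbon is C7 and whose three hydrogens include H7.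

Now read the product against that drawing. H7 passes from C7 to C4, and C4 becomes a carbon with one hydrogen. N9-C4 drops from a triple to a double bond. C6-N1 rises to a double bond, which gives the chain of C4, N9, N1 and C6 its two carbon-nitrogen double bonds. C8-C6 drops to a single bond. C7-C8 rises to a double bond, and C7 stands as a methylene end on the ring carbon C8. The product carries no formal charges.

Barriers are told in electronic energy, at B3LYP-D3(BJ)/def2-SVP; a solvent model enters by single points alone, on the geometries optimised in the gas phase; a barrier is counted from the reactant at its lowest located minimum. For this step a barrier of 25.4 kcal/mol in the gas phase stands beside one of 24.7 kcal/mol in a conductor-like polarizable continuum model of acetonitrile, a shift of -0.7 kcal/mol with the change of medium. Taking the 99 counted steps of the class together, a median shift of -0.7 kcal/mol is found, and a span of -1.1 kcal/mol to -0.3 kcal/mol for eight of ten; this step belongs to those counted and lies within that span. Should a further step of the class come up, the estimate of the barrier in the conductor-like model of acetonitrile is the value in the gas phase less 0.7 kcal/mol; the margin that goes with the estimate is 0.4 kcal/mol, the farthest that the span runs from its median; such a margin leaves the continuum model's own error aside; at 0.4 kcal/mol the margin is over half of the median's 0.7 kcal/mol: the rule says which way the barrier shifts rather than how far. Put to this step, the rule gives 25.4 kcal/mol less 0.7 kcal/mol, or 24.7 kcal/mol: to the tenth the barrier computed in the conductor-like model of acetonitrile; had nothing been taken off, 0.7 kcal/mol would lie between the two.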